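`CC(=O)O[C:3]1=[CH:1][CH:7]=[CH:9][C@H:8]1[SiH:5](C)C`

Trust nothing but the drawing to begin with. The reactant is built on a five-membered carbon ring. C8 is its one saturated carbon, and it carries the dimethylsilyl group, with Si5 as the silicon atom, and one hydrogen. Next to C8 stands C3, which carries the ester group through its oxygen and bears no hydrogen. C3 is double-bonded to C1, and C7 is double-bonded to C9. The step as drawn is `CC(=O)O[C:3]1=[CH:1][CH:7]=[CH:9][C@H:8]1[SiH:5](C)C>>CC(=O)O[C@:3]1([SiH:5](C)C)[CH:1]=[CH:7][CH:9]=[CH:8]1`. The step drawn here, read from left to right, is a [1,5]-sigmatropic shift of a silyl group around a cyclopentadiene ring. Si5-C3 forms and Si5-C8 breaks. Around the ring, C8-C9 rises to a double bond and C1-C7 rises to a double bond. C3-C1 drops to a single bond and C7-C9 drops to a single bond.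

What could be expected from these structures alone? The forecaster reasoned that silicon would only have to pivot across one ring edge, which should make the shift easy. It reasoned that the ester oxygen on C3 would lose its conjugation with the diene. That loss should push the barrier up. The forecaster concluded that the product should lie above the reactant and that the transition state should be late. It expected Si5-C8 to change before Si5-C3. The forecaster reasoned that the path would run in one stage, with no intermediate. It also guessed a figure for the barrier.

Now the calculation. Energies are given in electronic energy at B3LYP-D3(BJ)/def2-SVP in the gas phase, unless something else is named, and a barrier is counted from the minimum at the reactant end of the path. By bond order is meant the Wiberg bond order in the IAO basis.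

Take Si5 and its two ring carbons: where do they stand? At 3% of the stretch of the path in which the bonds change the electronic energy at B3LYP-D3(BJ)/def2-SVP in the gas phase is 4.7 kcal/mol above the minimum at the reactant end of the path, with Si5-C3 at 2.65 Å (bond order 0.06), Si5-C8 at 1.97 Å (0.72).

Where does the transition state lie? The transition state comes at 56% of the stretch of the path in which the bonds change. The blind forecast that the transition state would be late does not hold: judged by how far the bond changes have come, the transition state is central. Look at Si5-C3 and Si5-C8 once more: at 56% of the stretch of the path in which the bonds change the electronic energy at B3LYP-D3(BJ)/def2-SVP in the gas phase is 16.3 kcal/mol above the minimum at the reactant end of the path, with Si5-C3 at 2.21 Å (bond order 0.39), Si5-C8 at 2.25 Å (0.35). The point at 56% of that stretch is not the path's end: its energy stands 8.3 kcal/mol above the minimum at the product end of the path. The step has an 8.0 kcal/mol reaction energy in electronic energy between the minima at the two ends of the path at B3LYP-D3(BJ)/def2-SVP in the gas phase.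

How high is the climb from the reactant end? The calculation gives a barrier in electronic energy above the minimum at the reactant end of the path at B3LYP-D3(BJ)/def2-SVP in the gas phase that comes to 16.3 kcal/mol. Beside it stands a barrier in electronic energy above the minimum at the reactant end of the path at ωB97M-V/def2-TZVP//B3LYP-D3(BJ)/def2-SVP in the gas phase that comes to 14.4 kcal/mol. As for the height, the blind forecast of 17.0 kcal/mol for the barrier in electronic energy above the minimum at the reactant end of the path at B3LYP-D3(BJ)/def2-SVP in the gas phase lies 0.7 kcal/mol over the calculated value and counts as a hit.

Is there any sequence in Si5-C8 and Si5-C3? The blind forecast that Si5-C8 would change before Si5-C3 along the path does not hold: along the path Si5-C8 and Si5-C3 change together. And the figures for each bond? Si5-C8 is half changed at 52% of the stretch of the path in which the bonds change, and Si5-C3 is half changed at 55% of that stretch.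

How many stages does the path have? The blind forecast that the path would run in one stage holds: the path has a single stage.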